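Groups first, then your question. In `c1cccc(-c2ccc3OC(=[C:1](C(=O)OCC)[C@H:7](c3c2)[C:4]([N:3]2[CH2:5]CNC[CH2:2]2)=[O:6])N)c1`, case A, the carbonyl carbon C4 carries O6, the ring nitrogen N3 and the ring methine C7. N3 sits in a six-membered piperazine ring, with the methylene carbons C2 and C5 as its ring neighbours, and the far nitrogen of that ring bears a hydrogen. C7 sits in a six-membered oxygen ring fused to a benzene ring, and it is bonded to C1, which holds an ethyl ester. In `[O:12]=[C:11]([N:9]1[CH2:10][C@@H]2[C@H]([CH2:8]1)C(=O)N(c1c3c(ccc1)n(nc3)-c1c(cccc1)F)C2)CC(C)(O)C`, case B, the carbonyl carbon C11 carries O12, the ring nitrogen N9 and an open-chain methylene group that leads to a tertiary alcohol. N9 sits in a five-membered ring, with the methylene carbons C8 and C10 as its ring neighbours, and that ring is fused to a five-membered lactam.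

Alike at the moving part, then: a carbonyl oxygen, and a nitrogen flanked by two ring methylene groups. Different: the nitrogen ring is six-membered in one and five-membered in the other, and the carbon on the carbonyl is a ring methine in one and an open-chain methylene in the other. Each shows a rotation about the carbon-nitrogen bond of a tertiary amide. Which of the two turns over at the lower cost? OrbMol v2 (a neural network potential) yielded both energies and geometries. Follow case A first.

In the starting form C2 of case A stands on the side of O6, and in the final form C5 does. At the top of the barrier the torsion O6-C4-N3-C5 of case A comes to 59°; it is about -160° in the starting form and about 5° in the final form. The torsion angle O6-C4-N3-C2 of case A reads -65° at the top of the barrier, against about -5° in the starting form and about -150° in the final form. At the top of the barrier C2 and C5 of case A straddle the carbonyl plane and lean toward O6. C4-N3 of case A is 1.36 Å in the starting form, 1.44 Å at the top of the barrier and 1.37 Å in the final form. The sum of the three bond angles at N3 of case A is 356° in the starting form, about 335° at the top of the barrier and 357° in the final form. C4-O6 of case A moves from 1.22 Å through 1.20 Å at the top of the barrier to 1.22 Å. Now look past the carbonyl, toward the ring methine and its ester-bearing neighbour. A turn about C7-C4 of case A comes with the motion: the torsion C1-C7-C4-O6 of case A moves from about -130° through -121° at the top of the barrier to about -70°. At the top of the barrier C4-C7 of case A comes to 1.52 Å; it is 1.54 Å in the starting form and 1.55 Å in the final form. Those are the geometries; the energies come next.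

Numbers mean gas-phase electronic energy, measured from the starting form. This path carries a climb of 13.2 kcal/mol to the saddle point for case A and a return barrier of case A of 4.2 kcal/mol. One starting conformer of each molecule was followed. Counted from the start, the final form of case A is 9.0 kcal/mol higher.

Now turn to the five-membered ring and its open-chain methylene neighbour on the carbonyl. C10 and C8 of case B trade places: C10 is on the side of O12 in the starting form, C8 in the final form. In the starting form C11-N9 of case B is 1.35 Å, at the top of the barrier 1.44 Å, in the final form 1.35 Å. The turn here climbs over an 18.4 kcal/mol barrier for case B. The end minus the start of case B comes to 0.9 kcal/mol, and the two count as level. The potential was trained to match ωB97M-V in def2-TZVPD.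

Back to your question. Case A passes over a barrier 5.2 kcal/mol lower than that of case B. Keep in view everything else the drawings hold: the phenyl-bearing fused oxygen ring and amino group in case A, the fused lactam with its fluorophenyl indazole in case B. These are different molecules, so a gap in barrier need not come from the axis alone. One last note on the paths themselves. Each molecule has a single located transition state here, and others may exist.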